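`O=c1o[cH:4][c:2](C(F)(F)F)[cH:8][cH:9]1.c1ccc([C:1]#[CH:3])nc1>>O=C1O[C@H:4]2[C:2](C(F)(F)F)=[CH:8][C@@H:9]1[C:1](c1ccccn1)=[CH:3]2`

`O=c1o[cH:4][c:2](C(F)(F)F)[cH:8][cH:9]1.O=[N+]([O-])c1ccc([C:1]#[CH:3])cc1>>O=C1O[C@H:4]2[C:2](C(F)(F)F)=[CH:8][C@@H:9]1[C:1](c1ccc([N+](=O)[O-])cc1)=[CH:3]2`

The two reactions shown share their class: either one, taken from left to right as drawn, is a Diels-Alder reaction of a 2-pyrone with an alkyne.

One group is all that changes between the two drawings: C1 carries a 2-pyridyl ring in the 2-pyridyl member and a 4-nitrophenyl ring in the 4-nitrophenyl member. Left-hand side of each: two molecules. One is the pyrone. Going round its ring: ring oxygen, C4, C2, C8, C9, carbonyl carbon, with a trifluoromethyl group on C2. The other is a terminal alkyne, C1 triply bonded to C3, with the varied ring on C1 and a hydrogen on C3. Right-hand side of each: one bicyclic molecule. Two bonds form, the same two in both members: C9-C1 and C4-C3. Nothing drawn breaks. C8-C2 rises to a double bond. C9-C8 drops to a single bond, and so does C2-C4. C1-C3, triple on the left, is double on the right. The carbocycle on the right runs C1, C3, C4, C2, C8, C9. The ring oxygen and the carbonyl carbon bridge C4 and C9 of it. The varied group sits directly on C1 on both sides, an atom whose bonds change: on the left an alkyne carbon, on the right a carbon of the double bond, bonded to C9. In the 2-pyridyl group the ring nitrogen is next to the carbon bonded to C1; in the 4-nitrophenyl group the nitro group is on the ring carbon opposite the one bonded to C1.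

A difference of 1.0 kcal/mol or less is too close to call; above that, the lower reaction energy is the more negative or less positive one; the four numbers rest on the structures optimised at B3LYP-D3(BJ)/def2-SVP; one definition serves both members: right-hand side less left-hand side, taken between the separate, relaxed molecules of the two sides; gas phase and electronic energy are common to the four reaction energies.

At B3LYP/def2-SVP the reaction energy of the 2-pyridyl member is -34.2 kcal/mol and that of the 4-nitrophenyl member -28.9 kcal/mol; the two differ by 5.3 kcal/mol, with the 2-pyridyl member the lower.

Taken at B3LYP-D3(BJ)/def2-SVP, the reaction energy is -43.1 kcal/mol in the 2-pyridyl member's case and -38.1 kcal/mol in the 4-nitrophenyl member's; the two differ by 5.0 kcal/mol, with the 2-pyridyl member the lower.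

On paper, the 4-nitrophenyl member's reaction forwards and the 2-pyridyl member's backwards add up to an exchange, whose energy is the 4-nitrophenyl member's reaction energy less the 2-pyridyl member's.

The 2-pyridyl member's reaction energy shifts by -8.9 kcal/mol between B3LYP/def2-SVP and B3LYP-D3(BJ)/def2-SVP; the 4-nitrophenyl member's shifts by -9.2 kcal/mol; the difference between the two changes by 0.3 kcal/mol, from +5.3 kcal/mol to +5.0 kcal/mol.

From 315 reactions of this class 533 pairs were formed and counted: signs aside, the median is 8.9 kcal/mol for a reaction energy's shift and 1.1 kcal/mol for a difference's change, and 2.3 kcal/mol bounds the change in eight pairs out of ten; ranking is possible at B3LYP/def2-SVP for 419 pairs: at B3LYP-D3(BJ)/def2-SVP the ranking comes out the same in 364, opposite in 4, too close to call in 51; this pair is part of that count.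

Given a further pair from this class, no correction is applied: the difference at B3LYP/def2-SVP is taken over at B3LYP-D3(BJ)/def2-SVP, and eight times out of ten that misses by 2.3 kcal/mol or less; the lower member stays the lower in 364 of 419 pairs that can be ranked; the 1.1 kcal/mol of a difference compares with 8.9 kcal/mol for a reaction energy on its own: at least double; the accuracy of either level is not what these counts test.

This pair: a change of 0.3 kcal/mol in the difference, within the 2.3 kcal/mol that covers eight pairs in ten; the 2-pyridyl member stays the lower member, at B3LYP/def2-SVP and at B3LYP-D3(BJ)/def2-SVP.

How often such an estimate holds was counted on some computed cases of the class; for further cases it may hold less often.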